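`CS(=O)(=O)[N:2]=[N+:7]=[N-:3].CCC[C:6]#[C:1]C`

Exam question: how high is the barrier of this step, and what does going to each other level of theory do to that number?

At the saddle point the ring of atoms in which the bonds change consists of five atoms, N2, N7, N3, C6 and C1, in the reaction as drawn: `CS(=O)(=O)[N:2]=[N+:7]=[N-:3].CCC[C:6]#[C:1]C>>CCC[c:6]1[n:3][n:7][n:2](S(C)(=O)=O)[c:1]1C`. The step drawn here, read from left to right, is a 1,3-dipolar cycloaddition of an azide to an alkyne. The three nitrogens form a chain: N2 carries the methylsulfonyl group, N7 carries the formal positive charge and N3 carries the formal negative charge. The triple bond joins C6, which carries the propyl group, to C1, which carries the methyl group. Two new bonds must form. N2-C1 closes on the carbon with the methyl group, and N3-C6 closes on the carbon with the propyl group. The drawn product is a five-membered ring of three nitrogens in a row and two carbons, and the methylsulfonyl group stays on N2.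

The saddle point and the minima on both sides were optimised at B3LYP-D3(BJ)/def2-SVP. Every other level in this answer is a single point on those structures. Three things are open. How high is the saddle point above the complex of the two partners? What does each other level do to that barrier? What energy separates the two ends of the path?

To answer, energies are needed. The level is B3LYP-D3(BJ)/def2-SVP in the gas phase, the energies are given in electronic energy and a barrier is counted from the complex of the two partners, unless something else is named.

The shifts come ahead of the barriers themselves, and the dispersion term of the geometry's own level is the place to start: at B3LYP-D3(BJ)/def2-SVP, in electronic energy, the D3(BJ) dispersion term moves the barrier, counted from the complex of the two partners, by 0.1 kcal/mol: the two values count as about the same. Among the single points, the level with the next name in line is taken up now: set against B3LYP-D3(BJ)/def2-SVP, M06-2X/6-31G(d)//B3LYP-D3(BJ)/def2-SVP raises the barrier, counted from the complex of the two partners, by 2.4 kcal/mol; both barriers are in electronic energy in the gas phase. For the saddle point of this same step, set against B3LYP-D3(BJ)/def2-SVP, ωB97M-V/def2-TZVP//B3LYP-D3(BJ)/def2-SVP raises the barrier, counted from the complex of the two partners, by 2.1 kcal/mol; both barriers are in electronic energy in the gas phase. The remaining two levels share one functional and differ in basis set. Set against B3LYP-D3(BJ)/def2-SVP, ωB97X-D/6-311+G(d,p)//B3LYP-D3(BJ)/def2-SVP raises the barrier, counted from the complex of the two partners, by 1.7 kcal/mol; both barriers are in electronic energy in the gas phase. Set against B3LYP-D3(BJ)/def2-SVP, ωB97X-D/def2-SVP//B3LYP-D3(BJ)/def2-SVP raises the barrier, counted from the complex of the two partners, by 2.8 kcal/mol; both barriers are in electronic energy in the gas phase.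

The barriers themselves stand in the same order of levels, opening with the geometry's own. Keeping the structures of the saddle point and of the minima on both sides as B3LYP-D3(BJ)/def2-SVP gave them, the barrier in electronic energy above the complex of the two partners in the gas phase is 22.7 kcal/mol at B3LYP-D3(BJ)/def2-SVP, 22.8 kcal/mol at B3LYP/def2-SVP, 25.1 kcal/mol at M06-2X/6-31G(d), 24.8 kcal/mol at ωB97M-V/def2-TZVP, 24.4 kcal/mol at ωB97X-D/6-311+G(d,p) and 25.5 kcal/mol at ωB97X-D/def2-SVP.

Now the two ends of the path, from the complex to the closed ring, again level by level. The step has a reaction energy of -57.4 kcal/mol in electronic energy between the minima at the two ends of the path at B3LYP-D3(BJ)/def2-SVP in the gas phase. Next comes a reaction energy of -55.9 kcal/mol in electronic energy between the minima at the two ends of the path at B3LYP/def2-SVP//B3LYP-D3(BJ)/def2-SVP in the gas phase. The single points continue with a reaction energy of -62.8 kcal/mol in electronic energy between the minima at the two ends of the path at M06-2X/6-31G(d)//B3LYP-D3(BJ)/def2-SVP in the gas phase. Beside it stands a reaction energy of -59.6 kcal/mol in electronic energy between the minima at the two ends of the path at ωB97M-V/def2-TZVP//B3LYP-D3(BJ)/def2-SVP in the gas phase. Then there is a reaction energy of -61.6 kcal/mol in electronic energy between the minima at the two ends of the path at ωB97X-D/6-311+G(d,p)//B3LYP-D3(BJ)/def2-SVP in the gas phase. The line ends with a reaction energy of -65.4 kcal/mol in electronic energy between the minima at the two ends of the path at ωB97X-D/def2-SVP//B3LYP-D3(BJ)/def2-SVP in the gas phase.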